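Start with the groups on the reacting atoms, and read them off the drawing with me: `C/[N:5]=[N+:2](\C)[N-:3]c1ccc(Br)cc1.Cl[C:8]#[CH:9]>>C[N:5]1[N:2](C)[N:3](c2ccc(Br)cc2)[C:8](Cl)=[CH:9]1`. The step drawn here, read from left to right, is a 1,3-dipolar cycloaddition of an azimine to an alkyne.

What stands on the left? Two molecules. The azimine is a chain of three nitrogens, N5, N2 and N3. N5 carries a methyl group and is drawn with a double bond to N2. N2 carries a second methyl group and the formal positive charge. N3 carries the formal negative charge and a phenyl ring, and that ring has a bromine para to N3. The alkyne has C8 and C9 joined by a triple bond; C8 bears a chlorine and C9 bears one hydrogen.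

And on the right? One molecule with a ring of five atoms, drawn with no formal charges on N2 or N3. Which end of the chain meets which carbon? N5-C9 forms, joining the methyl-bearing nitrogen to the hydrogen-bearing carbon. N3-C8 forms, joining the aryl-bearing nitrogen to the chlorine-bearing carbon.

Which bonds are gone? The drawing shows two bonds forming and none breaking outright, with a change of bond type at two places instead. N5-N2 drops to a single bond. C9-C8, triple in the alkyne, is drawn as the double bond of the ring.

By reaction energy is meant the difference between the separate, relaxed molecules of the two sides; both levels are run on one set of geometries, from B3LYP-D3(BJ)/def2-SVP; electronic energies in the gas phase are used throughout. For this step the calculation gives a reaction energy of -59.1 kcal/mol at B3LYP-D3(BJ)/def2-SVP and of -51.3 kcal/mol at B3LYP-D3(BJ)/def2-TZVP: the reaction energy shifts by +7.8 kcal/mol. In this class, with 413 steps counted, shifts run from +7.8 kcal/mol to +11.4 kcal/mol in eight cases of ten, with a median of +9.5 kcal/mol; among those counted, this step lies at the lower end of that span. As to a further step of the class, add 9.5 kcal/mol to the value at B3LYP-D3(BJ)/def2-SVP, and the result estimates that step's reaction energy at B3LYP-D3(BJ)/def2-TZVP, usually to within 1.9 kcal/mol, as far as that span reaches from the median; such a margin covers the move from one level to the other and says nothing of the error left at the second. This step by the rule: -59.1 kcal/mol plus 9.5 kcal/mol comes to -49.6 kcal/mol, against -51.3 kcal/mol at B3LYP-D3(BJ)/def2-TZVP, a gap of 1.7 kcal/mol, inside the margin.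

How often such an estimate holds was counted on some computed cases of the class; for further cases it may hold less often.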